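`[CH3:9][OH:1].C1COC(C[CH:4]=[O:5])O1>>[CH2:9]=[O:1].C1COC(C[CH2:4][OH:5])O1`

`[CH3:9][OH:1].FC[CH:4]=[O:5]>>[CH2:9]=[O:1].FC[CH2:4][OH:5]`

Taken from left to right as drawn, the one reaction is an uncatalysed transfer of two hydrogens from an alcohol to a carbonyl group and so is the other.

The one change between the two reactions is a single group: the 1,3-dioxolan-2-yl member carries a five-membered ring with two oxygen atoms, joined through the ring carbon that lies between those oxygens, and the fluoro member carries a fluorine atom in its place. On the left-hand side of each reaction stand methanol, `[CH3:9][OH:1]`, and an aldehyde: `[O:5]=[CH:4]CC1OCCO1` in the 1,3-dioxolan-2-yl member, `[O:5]=[CH:4]CF` in the fluoro member. On the right-hand side stand formaldehyde, `[CH2:9]=[O:1]`, and an alcohol: `[OH:5][CH2:4]CC1OCCO1` in the 1,3-dioxolan-2-yl member, `[OH:5][CH2:4]CF` in the fluoro member. In both reactions the right-hand side has two new bonds, H9-C4 and H1-O5, and two bonds are gone, H9-C9 and O1-H1. C9-O1 rises to a double bond, and C4-O5 drops to a single bond. The changed group stands on no atom whose bonds change: on the left-hand side it is bonded to the methylene carbon next to the carbonyl carbon C4, and on the right-hand side to that same carbon, next to C4 as the alcohol carbon.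

Either member's reaction energy is a difference between the separate, relaxed molecules of the two sides: right-hand side less left-hand side; the four numbers rest on the structures optimised at B3LYP-D3(BJ)/def2-SVP; neither the kind of energy nor the medium changes: each number is an electronic reaction energy in the gas phase; reaction energies are ranked with their signs, the more negative being the lower, and not ranked at 1.0 kcal/mol or less apart.

For the reaction energy at B3LYP-D3(BJ)/def2-SVP the calculation returns 0.9 kcal/mol for the 1,3-dioxolan-2-yl member and 0.1 kcal/mol for the fluoro member: too close to call, the difference being 0.8 kcal/mol.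

Taken at ωB97M-V/def2-TZVP, the reaction energy is 2.4 kcal/mol in the 1,3-dioxolan-2-yl member's case and 0.6 kcal/mol in the fluoro member's; the two differ by 1.8 kcal/mol, with the fluoro member the lower.

Run the fluoro member's reaction forwards and the 1,3-dioxolan-2-yl member's backwards, on paper: the energy of that exchange is the fluoro member's reaction energy less the 1,3-dioxolan-2-yl member's.

The 1,3-dioxolan-2-yl member's reaction energy shifts by +1.5 kcal/mol between B3LYP-D3(BJ)/def2-SVP and ωB97M-V/def2-TZVP; the fluoro member's shifts by +0.5 kcal/mol: the difference goes from -0.8 kcal/mol to -1.8 kcal/mol, a change of 1.0 kcal/mol.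

Within the class (249 counted pairs from 225 reactions), this change of level shifts a reaction energy by 0.6 kcal/mol and the difference within a pair by 0.5 kcal/mol, median sizes; in eight pairs out of ten the difference changes by at most 1.2 kcal/mol; 157 pairs can be ranked at B3LYP-D3(BJ)/def2-SVP, and at ωB97M-V/def2-TZVP the ranking is unchanged in 139, reversed in none and lost, as too close, in 18; this pair was itself counted.

For a pair of the class that was not counted, carry the difference at B3LYP-D3(BJ)/def2-SVP over unchanged; eight times out of ten the difference at ωB97M-V/def2-TZVP lies within 1.2 kcal/mol of that; of the 157 ranked pairs the ranking survives in 139; the 0.5 kcal/mol of a difference compares with 0.6 kcal/mol for a reaction energy on its own: larger, though not double; the 1.2 kcal/mol reflects how the differences scatter, not how accurate either level is.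

The rule, applied to this pair, misses by 1.0 kcal/mol, within the 1.2 kcal/mol allowed; and a ranking is possible at ωB97M-V/def2-TZVP (the fluoro member lower) but not at B3LYP-D3(BJ)/def2-SVP.

How often such an estimate holds was counted on some computed cases of the class; for further cases it may hold less often.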